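Which bonds have to be made, and which broken, to get from left to right in `COC(=O)[N-:7]/[N+:6](C)=[N:9]/C.C[C:5]#[C:1]Br>>COC(=O)[N:7]1[N:6](C)[N:9](C)[C:5](C)=[C:1]1Br`?

The step drawn here, read from left to right, is a 1,3-dipolar cycloaddition of an azimine to an alkyne.

N9-C5 and N7-C1 form, and as drawn no bond breaks. N9-N6 drops to a single bond. C5-C1 is a triple bond on the left and a double bond on the right.

What are the two molecules? `C/[N:9]=[N+:6](\C)[N-:7]C(=O)OC` is the azimine, a chain of three nitrogens: N7, N6 and N9. N7 carries a formal negative charge and a methoxycarbonyl group, N6 a formal positive charge and a methyl group, and N9 a methyl group. `C[C:5]#[C:1]Br` is the alkyne, with a methyl group on C5 and a bromine on C1.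

Which end of the alkyne meets which end of the chain? In `COC(=O)[N:7]1[C:1](Br)=[C:5](C)[N:9](C)[N:6]1C` the bromine-bearing C1 is bonded to N7, the nitrogen with the methoxycarbonyl group, and the methyl-bearing C5 is bonded to N9, the terminal nitrogen with a methyl group. The drawn ring has five atoms, three nitrogens and two carbons, and it carries no formal charges.

Each barrier stands above the separated molecules; the barriers told here are electronic energies, all at B3LYP-D3(BJ)/def2-SVP; nothing was optimised in a solvent model: the gas-phase geometries are kept, and the energy in such a model is computed on them as they are. This step has a barrier of 8.1 kcal/mol in the gas phase and one of 11.5 kcal/mol in a conductor-like polarizable continuum model of acetonitrile; the shift with the change of medium is +3.4 kcal/mol. Across the 406 steps counted in this class, the median of the shifts is +3.6 kcal/mol, and +1.4 kcal/mol to +5.9 kcal/mol is the span of eight in ten; this step is one of the counted; it lies within that span. Should a further step of the class come up, the class's rule gives that step's barrier in the conductor-like model of acetonitrile as the one in the gas phase plus 3.6 kcal/mol, in most cases within 2.3 kcal/mol, the span's greatest distance from the median; the margin speaks of the shift alone and leaves open whether the continuum model is right; more than half of the median shift is margin here (2.3 kcal/mol of 3.6 kcal/mol): the direction carries to a further step, the size much less so. With this step's own numbers the rule reads 8.1 kcal/mol plus 3.6 kcal/mol, or 11.7 kcal/mol; in the conductor-like model of acetonitrile the calculation finds 11.5 kcal/mol, so that 0.2 kcal/mol lies between the two, inside the margin; with nothing added the gap would be 3.4 kcal/mol.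

How often such an estimate holds was counted on some computed cases of the class; for further cases it may hold less often.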